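`[c:6]1([NH:4][C:7]([C:2](S(c2ccc(cc2)Cl)(=[O:8])=O)(C)[CH3:5])=[O:3])[n:1]cc(C)s1`

Both sides of the step carry the same bonds: the methyl-bearing thiazole ring, the amide joined to it through N4, and the quaternary carbon C2 with its two methyl groups and its sulfonyl group, which bears a chlorophenyl ring. The molecule is `[c:6]1([NH:4][C:7]([C:2](S(c2ccc(cc2)Cl)(=[O:8])=O)(C)[CH3:5])=[O:3])[n:1]cc(C)s1`. The moving part is C7-N4, the link between the carbonyl carbon and the nitrogen that holds H4 and the ring carbon C6. The step is a rotation around the carbon-nitrogen bond of an N-aryl amide. The forecast that follows came from the drawing alone, and the calculation came after it. The origin of both geometries and energies is OrbMol v2 (a neural network potential).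

The forecaster read the start as the ordinary amide arrangement, well stabilised by a hydrogen bond from H4 to O8, an attractive contact between the ring sulfur and O3, and a thiazole ring lying in the amide plane. Turning about C7-N4 was taken to break the overlap of the nitrogen lone pair with the carbonyl, an overlap already weakened by the electron-poor thiazole, which competes for that pair through C6; the barrier was therefore put below that of a simple amide. Crowding at C2 was judged to destabilise the planar form a little, with the lost hydrogen bond paying this back. In the end state the forecaster placed the ring against the bulky carbon C2, with the hydrogen bond and the sulfur contact gone and the ring probably twisted out of plane, while H4 beside O3 gained nothing. That form was judged clearly uphill, by more than related anilide isomers typically show. At the transition state the forecaster had C7-N4 losing its partial double character and growing longer.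

Before the turn C6 stands on the side of O3, and after the turn H4 does. The torsion angle O3-C7-N4-H4 passes from about 175° through 62° in the transition structure to about 5°. C7-N4 is 1.36 Å before the turn, 1.44 Å at the saddle point and 1.37 Å after the turn. For the axis at the transition state the guess, 1.44 Å, equals what was computed. Before the turn the sum of the three bond angles at N4 is 359°, at the transition state about 345°, after the turn 359°. At the transition state both groups on N4 lean toward O3, one on each face of the carbonyl plane. The contact H4···O8 is 2.1 Å before the turn, 2.9 Å at the saddle point and 4.4 Å after the turn. C6-N4 turns as well on the way. At the transition state the twist about C6-N4 (zero when flat) comes to about 25°; it is about 5° before the turn and about 70° after the turn. C7-C2 turns as well on the way. At the transition state the dihedral angle N4-C7-C2-C5 comes to -18°; it is about -60° before the turn and about 25° after the turn.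

Gas-phase electronic energy is meant, measured from the starting form. This step has a barrier of 21.1 kcal/mol. The path was followed from a single starting conformer. On the barrier the forecaster gave 18.0 kcal/mol, which is 3.1 kcal/mol too low. The potential aims to copy ωB97M-V with def2-TZVPD. The end lies 14.5 kcal/mol above the start. From there the molecule faces a barrier of 6.6 kcal/mol for the way back. The forecast of 8.0 kcal/mol for the end minus the start lay 6.5 kcal/mol too low. Just one of the two paths over the top was calculated.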